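What sits on the reacting atoms in `C/[N+:4]([O-:7])=[CH:1]/c1cccs1.CC(=O)[C:9]#[CH:6]>>CC(=O)[C:9]1=[CH:6][C@@H:1](c2cccs2)[N:4](C)[O:7]1`? C1 carries a hydrogen and a thiophene ring, and a double bond joins it to N4. N4 carries a methyl group and O7, with a formal positive charge on N4 and a formal negative charge on O7. In the other molecule, C6 is the terminal carbon of the triple bond and carries a hydrogen, while C9 carries an acetyl group. The drawing demands two new bonds: C1-C6 forms and O7-C9 forms. C1-N4 drops to a single bond. C6-C9 is triple in the starting molecule and double in the product. The product holds a five-membered ring of O7, N4, C1, C6 and C9, with the methyl group on N4, the thiophene ring on C1 and the acetyl group on C9.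

As drawn, from left to right, this step is a 1,3-dipolar cycloaddition of a nitrone to an alkyne.

A sceptic asks what "the barrier" of this step refers to. Which kind of energy is meant? Counted from where? With which method? How far does the number move when one of these choices moves?

A convention has to come before any value. The setting, unless another is named: electronic energy, ωB97M-V/def2-TZVP//B3LYP-D3(BJ)/def2-SVP, the gas phase, with a barrier measured from the complex of the two partners. On that convention, the calculation arrives at a barrier of 21.0 kcal/mol at ωB97M-V/def2-TZVP//B3LYP-D3(BJ)/def2-SVP in the gas phase, in electronic energy, above the complex of the two partners.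

That number belongs to a motionless molecule, so what happens once vibration enters? Zero-point energy is the vibrational energy that a molecule keeps even in its lowest state. With this term included, the saddle point stands at a barrier of 21.0 kcal/mol at ωB97M-V/def2-TZVP//B3LYP-D3(BJ)/def2-SVP in the gas phase, in electronic energy with zero-point energy, above the complex of the two partners. The same comparison at the geometry's own method reads differently in form only: going from electronic energy to electronic energy with zero-point energy at B3LYP-D3(BJ)/def2-SVP in the gas phase moves the barrier, counted from the complex of the two partners, by 0.0 kcal/mol: the two values count as about the same.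

Enthalpy comes next, and the calculation places the step at a barrier of 20.1 kcal/mol at ωB97M-V/def2-TZVP//B3LYP-D3(BJ)/def2-SVP in the gas phase, in enthalpy, above the complex of the two partners. What about free energy? Here the computed value is a barrier of 23.0 kcal/mol at ωB97M-V/def2-TZVP//B3LYP-D3(BJ)/def2-SVP in the gas phase, in free energy (harmonic, 1 atm), above the complex of the two partners. For the geometry's own method, going from electronic energy to free energy (harmonic, 1 atm) at B3LYP-D3(BJ)/def2-SVP in the gas phase raises the barrier, counted from the complex of the two partners, by 2.0 kcal/mol.

Does the treatment of the low modes matter? With that treatment, the step has a barrier of 22.2 kcal/mol at ωB97M-V/def2-TZVP//B3LYP-D3(BJ)/def2-SVP in the gas phase, in free energy (low modes after Grimme, 1 atm), above the complex of the two partners. The standard state remains to be tested, once for each treatment. The harmonic route gives a barrier of 23.0 kcal/mol at ωB97M-V/def2-TZVP//B3LYP-D3(BJ)/def2-SVP in the gas phase, in free energy (harmonic, 1 M), above the complex of the two partners. The route through the low modes gives a barrier of 22.2 kcal/mol at ωB97M-V/def2-TZVP//B3LYP-D3(BJ)/def2-SVP in the gas phase, in free energy (low modes after Grimme, 1 M), above the complex of the two partners.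

Now hold the structures still and ask what the method alone does. Across the methods, the barrier in electronic energy above the complex of the two partners in the gas phase, always with the saddle point and the minima on both sides as optimised at B3LYP-D3(BJ)/def2-SVP, comes to 19.0 kcal/mol at B3LYP-D3(BJ)/def2-SVP, 21.8 kcal/mol at M06-2X/6-311+G(d,p), 16.2 kcal/mol at PBE0-D3(BJ)/def2-SVP, 21.5 kcal/mol at ωB97X-D/6-311+G(d,p) and 21.0 kcal/mol at ωB97M-V/def2-TZVP. How far does each stand from the method that produced the geometries? From B3LYP-D3(BJ)/def2-SVP to M06-2X/6-311+G(d,p)//B3LYP-D3(BJ)/def2-SVP the barrier, counted from the complex of the two partners, rises by 2.8 kcal/mol; both barriers are in electronic energy in the gas phase. From B3LYP-D3(BJ)/def2-SVP to PBE0-D3(BJ)/def2-SVP//B3LYP-D3(BJ)/def2-SVP the barrier, counted from the complex of the two partners, falls by 2.8 kcal/mol; both barriers are in electronic energy in the gas phase. From B3LYP-D3(BJ)/def2-SVP to ωB97X-D/6-311+G(d,p)//B3LYP-D3(BJ)/def2-SVP the barrier, counted from the complex of the two partners, rises by 2.5 kcal/mol; both barriers are in electronic energy in the gas phase.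

One question is left: where does the step lead?

The step shows a reaction energy of -33.3 kcal/mol at B3LYP-D3(BJ)/def2-SVP in the gas phase, in electronic energy, between the minima at the two ends of the path.

The step has a reaction energy of -38.1 kcal/mol at ωB97M-V/def2-TZVP//B3LYP-D3(BJ)/def2-SVP in the gas phase, in electronic energy, between the minima at the two ends of the path.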